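`CS/[CH:6]=[CH:5]/[CH:3]=[CH2:4].CCOC(=O)C[CH:8]=[O:1]`

Notes on this pair, for later. Same in both reactions: the diene `CS/[CH:6]=[CH:5]/[CH:3]=[CH2:4]`, with a methylthio group on C6 and a methylene end at C4, and an aldehyde group made up of C8 and O1. As drawn for the ethoxycarbonyl member, the reaction is `CS/[CH:6]=[CH:5]/[CH:3]=[CH2:4].CCOC(=O)C[CH:8]=[O:1]>>CCOC(=O)C[C@@H:8]1[C@@H:6](SC)[CH:5]=[CH:3][CH2:4][O:1]1`. Two bonds form, C6-C8 and C4-O1, and they close a six-membered ring of C8, C6, C5, C3, C4 and O1. C5-C3 rises to a double bond, while C6-C5, C3-C4 and C8-O1 each drop to a single bond. The ring keeps the methylthio group on C6 and the side chain on C8, so these two substituents end up on neighbouring ring atoms.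

What changes is one group on the aldehyde partner: the ethoxycarbonyl member starts from `CCOC(=O)C[CH:8]=[O:1]`, the 2-furyl member from `[O:1]=[CH:8]Cc1ccco1`. In each, the group hangs on the methylene carbon bonded to C8. C8 gains a bond, the methylene carbon gains none, and the changed group sits one atom beyond that carbon. It stands on no reacting atom but on a neighbour of one.

Open questions. How high is the barrier in each member? How far has C6-C8 come at the transition state, and how far C4-O1? Where on the path does the saddle point sit? Where does each step end?

Barrier first. Energies are given in electronic energy at ωB97M-V/def2-TZVP//B3LYP-D3(BJ)/def2-SVP in the gas phase and a barrier is counted from the separated molecules, unless something else is named. In the calculation, going from the 2-furyl member to the ethoxycarbonyl member lowers the barrier in electronic energy above the separated molecules at ωB97M-V/def2-TZVP//B3LYP-D3(BJ)/def2-SVP in the gas phase by 2.2 kcal/mol, from 25.1 kcal/mol to 22.9 kcal/mol.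

Now the transition states. Bond orders are Wiberg bond orders in the IAO basis, at B3LYP-D3(BJ)/def2-SVP. Start with C6-C8, the bond that ends on C8, then take C4-O1. Looking at the 2-furyl member, C6-C8 and C4-O1 are about equally far along at the transition state of the 2-furyl member. Setting the two members side by side, the two members are about the same in the mean share of their change in bond order that the two forming bonds have made, the share of its change in bond order that C6-C8 has made, the share of its change in bond order that C4-O1 has made and the synchronicity, all at the transition state. As for the place of the saddle point on the path, the transition state is central in both members.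

Then the end of the step, with the ring closed in `CCOC(=O)C[C@H]1OCC=C[C@@H]1SC` and `CS[C@H]1C=CCO[C@@H]1Cc1ccco1`. Here the calculation has it that the reaction energy in electronic energy between the separate, relaxed molecules of the two sides at ωB97M-V/def2-TZVP//B3LYP-D3(BJ)/def2-SVP in the gas phase for the ethoxycarbonyl member, -29.3 kcal/mol, is lower than that for the 2-furyl member, -27.0 kcal/mol.

And the barriers from the method behind the geometries? The barrier in electronic energy above the separated molecules at B3LYP-D3(BJ)/def2-SVP in the gas phase for the 2-furyl member, 18.9 kcal/mol, is higher than that for the ethoxycarbonyl member, 15.9 kcal/mol.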